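Which bonds change in this step, and where does the step stand in its class? In `C/[CH:4]=[CH:6]/[CH:9]=[CH:2]\[C:7](C)=[C:3]=O>>C[C@H:4]1[CH:6]=[CH:9][CH:2]=[C:7](C)[C:3]1=O`, C4 carries a methyl group and one hydrogen, C7 carries a methyl group, and C3, bonded to C7, carries the oxygen. As drawn, from left to right, this step is a six-electron ring closure of a dienylketene to a cyclohexa-2,4-dienone. The reactant is the open chain `C/[CH:4]=[CH:6]/[CH:9]=[CH:2]\[C:7](C)=[C:3]=O`, whose six chain carbons run from C4 through C6, C9, C2 and C7 to C3. Double bonds link C4 to C6, C9 to C2 and C7 to C3, and C3 is also double-bonded to the oxygen. The product `C[C:7]1=[CH:2][CH:9]=[CH:6][C@H:4](C)[C:3]1=O` is a six-membered ring bearing a ketone group. C3-C4 forms as the one new bond and joins the chain ends; no bond breaks. C3-C7, C4-C6 and C2-C9 each drop to a single bond, while C9-C6 and C7-C2 each rise to a double bond. In the product C4 is a stereocentre, drawn with one configuration. Each reaction energy is taken between the reactant and the product, each at its lowest located minimum; the two levels differ in how the energy is computed, not in the structures: the geometries are those of B3LYP-D3(BJ)/def2-SVP; the energies are electronic, in the gas phase. This step's reaction energy is -27.4 kcal/mol at M06-2X/def2-TZVP and -29.7 kcal/mol at ωB97M-V/def2-TZVP: a shift of -2.3 kcal/mol. In this class, with 127 steps counted, shifts run from -3.1 kcal/mol to -1.8 kcal/mol in eight cases of ten, with a median of -2.3 kcal/mol; this step is among those counted and lies inside that span. Given a further step of the class, the estimate of the reaction energy at ωB97M-V/def2-TZVP is the value at M06-2X/def2-TZVP less 2.3 kcal/mol, give or take 0.8 kcal/mol, that span's farthest reach from its median; the margin is on the shift between the two levels alone, not on how accurate either level is. On this step -27.4 kcal/mol less 2.3 kcal/mol gives -29.7 kcal/mol, which is the value computed at ωB97M-V/def2-TZVP to the tenth.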